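Which bonds have to be made and broken in `CC[S:8]([CH2:9][CH3:6])=[N:1]S(=O)(=O)c1cccc(Cl)c1>>[CH2:6]=[CH2:9].CC[S:8][NH:1]S(=O)(=O)c1cccc(Cl)c1`? As drawn, from left to right, this step is a syn elimination of a sulfilimine over five centres, the nitrogen taking the beta hydrogen, giving an alkene and a sulfenamide. H6-N1 is the bond to be made; H6-C6 and C9-S8 are the two to be broken. H6 passes from C6 to N1.

What is the molecule on the left? Its sulfur, S8, carries two ethyl groups and a double bond to N1. The ethyl group that reacts is joined to S8 through its methylene carbon, C9. Its methyl carbon, C6, bears three hydrogens, and H6 is one of them. N1 is also bonded to a sulfonyl group, whose sulfur has two oxo oxygens and a benzene ring. That ring carries a chlorine meta to the sulfonyl sulfur.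

What stands on the right? There are two molecules. The first is ethene, built from C6 and C9, where C6-C9 rises to a double bond and each carbon bears two hydrogens. The second is the sulfenamide, in which S8 carries the remaining ethyl group and a single bond to N1. N1 there bears the former H6, S8 and the sulfonyl group.

What does the drawing show at the two heteroatoms that react? S8 has three neighbours on the left, namely C9, N1 and the carbon of the other ethyl group, and two on the right. N1 has two neighbours on the left and three on the right. The sulfur-nitrogen bond is drawn double on the left and single on the right.

By reaction energy is meant the difference between the separate, relaxed molecules of the two sides; electronic energies in the gas phase are used throughout; both levels are run on one set of geometries, from B3LYP-D3(BJ)/def2-SVP. At B3LYP/def2-SVP this step's reaction energy is -5.4 kcal/mol; at B3LYP-D3(BJ)/def2-SVP it is 2.3 kcal/mol; the shift is +7.7 kcal/mol; the two levels give the reaction energy opposite signs. For this class (95 counted steps), the shift has a median of +6.2 kcal/mol, eight of ten from +5.5 kcal/mol to +9.0 kcal/mol; this step is among those counted and lies inside that span. As to a further step of the class, add 6.2 kcal/mol to its reaction energy at B3LYP/def2-SVP to estimate the one at B3LYP-D3(BJ)/def2-SVP, usually to within 2.8 kcal/mol, that span's farthest reach from its median; the margin tells how well the one level can stand in for the other in this class, not how accurate either is. On this step: -5.4 kcal/mol plus 6.2 kcal/mol gives 0.8 kcal/mol, where B3LYP-D3(BJ)/def2-SVP gives 2.3 kcal/mol; the two values lie 1.5 kcal/mol apart, inside the margin; without the median shift the two values lie 7.7 kcal/mol apart.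

How often such an estimate holds was counted on some computed cases of the class; for further cases it may hold less often.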